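Which bonds change in the step `COc1ccccc1[S@@+:9]([CH2-:7])[CH2:6][CH3:5]>>COc1ccccc1[S:9][CH3:7].[CH2:6]=[CH2:5]`, and what margin does a further step of its class need? The bond H5-C7 forms, and the bonds H5-C5 and C6-S9 break. As drawn, from left to right, this step is an alpha',beta elimination of a free sulfonium ylide over five centres, the ylide carbon taking the beta hydrogen, giving an alkene and a sulfide. On the left stands one molecule, `COc1ccccc1[S@@+:9]([CH2-:7])[CH2:6][CH3:5]`. S9 carries the formal positive charge and three carbon substituents: the aryl ring, the ethyl group, and C7, a methylene carbon with the formal negative charge. The aryl ring bears a methoxy group on the ring carbon next to the one bonded to S9. The drawing marks a configuration at S9. In the ethyl group, C6 is the methylene carbon bonded to S9, and C5 is the methyl carbon, with H5 as one of its three hydrogens. On the right stand two molecules. One is the neutral sulfide `COc1ccccc1[S:9][CH3:7]`, in which S9 has two carbon substituents, the aryl ring and C7. C7 is a methyl carbon here, with the former H5 as one of its three hydrogens. The other is ethene, `[CH2:6]=[CH2:5]`, built from C6 and C5. C5-C6 rises to a double bond. Neither product has a formal charge. All energies are electronic energies in the gas phase; the geometries come from B3LYP-D3(BJ)/def2-SVP and stay the same at both levels; each reaction energy is taken between the separate, relaxed molecules of the two sides. This step's reaction energy reads -27.6 kcal/mol at B3LYP-D3(BJ)/def2-SVP and -25.3 kcal/mol at ωB97M-V/def2-TZVP; that is a shift of +2.3 kcal/mol. Within the class, over 62 counted steps, shifts run from +0.6 kcal/mol to +4.4 kcal/mol in eight cases of ten, with a median of +2.9 kcal/mol; this step, not one of those counted, lies inside that span. For a further step in this class, add 2.9 kcal/mol to its reaction energy at B3LYP-D3(BJ)/def2-SVP to estimate the one at ωB97M-V/def2-TZVP, usually to within 2.3 kcal/mol (how far that span reaches from its median); what the margin covers is the shift's spread among the counted steps, not the error of either level; 2.3 kcal/mol of margin on a median of 2.9 kcal/mol is more than half: what carries to a further step is the direction of the shift more than its size. For this step the rule yields -27.6 kcal/mol plus 2.9 kcal/mol, that is -24.7 kcal/mol, against -25.3 kcal/mol at ωB97M-V/def2-TZVP; the two values lie 0.6 kcal/mol apart, inside the margin; without the median shift the two values lie 2.3 kcal/mol apart.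

How often such an estimate holds was counted on some computed cases of the class; for further cases it may hold less often.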